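How far along its path does the saddle point of the step `COc1cccc(C[CH:9]=[O+:3][BH3-:7])c1>>COc1cccc(C[CH2:9][O:3][BH2:7])c1` lie, and where does that place the step among the others of its class? H7-C9 has to form and B7-H7 has to break; these are the two bonds made and broken.

The step drawn here, read from left to right, is a hydride shift from boron to carbon in the Lewis adduct of a borane and a carbonyl compound.

Take the reactant atom by atom. B7 carries three hydrogens, H7 among them, and is bonded to O3, which gives it four neighbours and a formal negative charge. O3 carries the formal positive charge and stands between B7 and C9, joined to B7 by a single bond and to C9 by a double bond. C9 has three neighbours: O3, one hydrogen of its own, and a methylene group. That methylene group links C9 to a benzene ring. The benzene ring has six carbon atoms and carries a methoxy group meta to the side chain. Of the reacting atoms, C9 alone carries a carbon substituent, and that substituent is the methylene group; B7 carries hydrogens and O3, and O3 carries B7 and C9.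

In the step, H7 passes from B7 to C9 within this one molecule. H7-C9 forms on the carbon that carries the double bond to O3, and B7-H7 breaks on the boron that carries O3. C9-O3 drops to a single bond. B7-O3 is drawn as a single bond on both sides of the arrow.

In the product, C9 has four neighbours: O3, two hydrogens, the former H7 being one of them, and the methylene group. B7 has three neighbours: O3 and two hydrogens. O3 is joined by single bonds to C9 and B7, and the formal charges of the reactant are gone: the product is drawn neutral. The methylene group, the benzene ring and the methoxy group stand unchanged in the product, as they do in the reactant.

At B3LYP-D3(BJ)/def2-SVP in the gas phase: electronic energies, counted from the minimum at the reactant end of the path; a bond's progress is the share made of its change in Wiberg bond order between the path's two ends. 14.6 kcal/mol is the barrier, -39.3 kcal/mol the reaction energy. The saddle point has H7-C9 at 2.01 Å (bond order 0.08) and B7-H7 at 1.25 Å (bond order 0.84). On the mean the two forming and breaking bonds have come 9% of their way at the saddle point; the 85 steps of its class computed alike show a median of 10%, eight of ten between 4% and 14%: this step lies inside that span. Cut in two at their median reaction energy, -37.5 kcal/mol, these steps part so: the more downhill half has its saddle points at a median of 12%, the other half at 10%: 2 points apart, the more downhill half the further along, but step by step the tie is weak (a correlation of -0.16 between reaction energy and progress; short of -0.50): in this class the two halves do not part clearly; this step is of the more downhill half. Its class beside two others computed alike, in the order of their median reaction energies; each gives that median and the median of how far the bonds have come at the saddle points: this step's own class, 85 steps: -37.5 kcal/mol, 10%; 53 steps of the kind a [2+2] cycloaddition of a ketene with an alkene to a cyclobutanone: -28.4 kcal/mol, 41%; 209 steps of the kind a [1,5]-sigmatropic shift of a silyl group around a cyclopentadiene ring: +1.8 kcal/mol, 51%. A next step of this step's class has 6 points to allow for around the class's median: eight of ten or more of its steps keep within that.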